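Student: How much does the barrier of this step depend on the level of theory I choose?

Tutor: Let us begin with the ring in which the bonds change. At the saddle point of `N[N:4]([C:5](=O)O)[CH2:6]N>>N/[N:4]=[CH:6]/N.O=[CH:5]O`, the reacting atoms N4, C5, H6 and C6 form a ring of four atoms. Walk round that ring with the drawn structures in front of you. In the reactant, N4 is bonded to C5 and to C6, and H6 sits on C6, which also carries an amino group. On the product side, C5-H6 forms, C6-H6 breaks and N4-C5 breaks. C6-N4 rises to a double bond. C5 keeps both of its oxygens and ends up in `O=CO`, while N4 and C6 stay together in `N/C=N/N`, each with its amino group.

The saddle point and the minima on both sides were optimised at B3LYP-D3(BJ)/def2-SVP, the geometry's own level. Every other level here is a single point on those structures. Three questions are open. What does the dispersion term do to the barrier? What does going to ωB97M-V/def2-TZVP do to it? And how high is the barrier at each level?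

Energies are given in electronic energy at B3LYP-D3(BJ)/def2-SVP in the gas phase, unless something else is named, and a barrier is counted from the minimum at the reactant end of the path. Take the dispersion term to start with: at B3LYP-D3(BJ)/def2-SVP, in electronic energy, the D3(BJ) dispersion term moves the barrier, counted from the minimum at the reactant end of the path, by 0.3 kcal/mol, which counts as about the same. Next comes the other single point: going from B3LYP-D3(BJ)/def2-SVP to ωB97M-V/def2-TZVP//B3LYP-D3(BJ)/def2-SVP, in electronic energy in the gas phase, raises the barrier, counted from the minimum at the reactant end of the path, by 1.5 kcal/mol.

Now for the barriers themselves. In the calculation, keeping the structures of the saddle point and of the minima on both sides as B3LYP-D3(BJ)/def2-SVP gave them, the barrier in electronic energy above the minimum at the reactant end of the path in the gas phase is 74.5 kcal/mol at B3LYP-D3(BJ)/def2-SVP, 74.8 kcal/mol at B3LYP/def2-SVP and 76.0 kcal/mol at ωB97M-V/def2-TZVP.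

The two ends of the path can be taken through the same levels. At the geometry's own level, the calculation finds a reaction energy of 3.8 kcal/mol in electronic energy between the minima at the two ends of the path at B3LYP-D3(BJ)/def2-SVP in the gas phase. Next stands a reaction energy of 2.5 kcal/mol in electronic energy between the minima at the two ends of the path at B3LYP/def2-SVP//B3LYP-D3(BJ)/def2-SVP in the gas phase. The remaining single point gives a reaction energy of 8.7 kcal/mol in electronic energy between the minima at the two ends of the path at ωB97M-V/def2-TZVP//B3LYP-D3(BJ)/def2-SVP in the gas phase.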